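Which ring of atoms at the saddle point carries the bond changes in `C[C:3](C)=[NH:7].[H]/N=[CH:9]\[NH:2]C>>[H]/N=[CH:9]\[NH:7][C:3](C)(C)[NH:2]C`?

Two carbon-nitrogen bonds form, a carbon-nitrogen bond breaks and a carbon-nitrogen double bond becomes a single bond: this step and the other members of its class, steps that start from two molecules, taken from a public data set and computed anew, share this pattern of bonds. Of a structure only the changing bonds, and which of them have an atom in common, decide on membership; 10 non-hydrogen atoms is the largest member's size.

The reacting atoms at the saddle point form a ring of four: N2, C3, N7 and C9. N2 and C9 belong to one molecule, C3 and N7 to the other.

What are the two molecules? `C[C:3](C)=[NH:7]` is the imine of acetone: C3 bears two methyl groups and a double bond to N7, and N7 bears one hydrogen. `[H]/N=[CH:9]\[NH:2]C` is a formamidine: C9 bears one hydrogen, a double bond to a terminal imine nitrogen that carries one hydrogen of its own, and a single bond to N2. N2 bears one hydrogen and a methyl group.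

Which bonds change? Within the formamidine, N2-C9 breaks. N2-C3 forms, joining the nitrogen that bears the methyl group to the imine carbon of the other molecule. C9-N7 forms, joining the formamidine carbon to the imine nitrogen. C3-N7 drops to a single bond.

What is new in the product? In `[H]/N=[CH:9]\[NH:7][C:3](C)(C)[NH:2]C`, C3 bears N2, N7 and the two methyl groups; N7 links C3 to C9; and C9 holds N7 where it held N2.

The two barriers told here count from the separated molecules; in this class two molecules meet at the saddle point; all at B3LYP-D3(BJ)/def2-SVP, geometries and harmonic frequencies too, as ideal gases at 298.15 K and 1 atm each. A Gibbs free energy of activation adds to the electronic barrier the changes in zero-point energy, thermal enthalpy and, times minus the temperature, entropy. For this step the calculation gives 51.0 kcal/mol in electronic energy and 66.7 kcal/mol in free energy: its correction is +15.7 kcal/mol. At the saddle point the two partners travel and tumble as one body; the free motion that is lost shows in the entropy term, +15.5 kcal/mol by itself.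

+13.9 kcal/mol is the median correction over 102 of the class's steps, and +12.0 kcal/mol to +15.1 kcal/mol holds four in five of them; the step told here lies over that range. For a further step of the class: its electronic barrier plus 13.9 kcal/mol, margin 1.9 kcal/mol: enough in at least four of five counted steps. Applied here the rule yields 64.9 kcal/mol, the calculation 66.7 kcal/mol; that leaves 1.8 kcal/mol, which is inside the margin; the margin is the greater distance from the median to an end of the range, so a step past the end nearer the median may still fall inside it.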